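In `C[C:1](O)=[C:4](C)C.C[CH2:9][CH3:6]>>C[CH:9]=[CH2:6].C[CH:1](O)[CH:4](C)C`, the bonds H9-C1 and H6-C4 must form, and the bonds C9-H9 and C6-H6 must break. What is called its class here: steps of two public data sets, computed anew, whose bonds form, break and change in order between the same elements and in the same pattern as this one's.

Which molecule carries the two hydrogens at the outset? H9 and H6 stand on propane, `C[CH2:9][CH3:6]`. H9 is on the central carbon, C9, which also bears a methyl group and one further hydrogen. H6 is on a terminal carbon, C6, which bears two further hydrogens. C9 and C6 are joined by a single bond, so the two hydrogens that leave stand on neighbouring carbons.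

Which molecule receives them? The partner is the enol `C[C:4](C)=[C:1](C)O`, with a carbon-carbon double bond between C1 and C4. C1 bears a hydroxyl group and a methyl group, and C4 bears two methyl groups. Neither C1 nor C4 bears a hydrogen as drawn. No molecule in the step, on either side, carries a formal charge or contains a ring as drawn.

Where does each hydrogen go? H9 passes from C9 to C1, and H6 passes from C6 to C4. The hydroxyl group has no bond among those that change, and its oxygen stays on C1.

Which atoms take part at the saddle point? The reacting atoms form a ring of six atoms there: C1, H9, C9, C6, H6 and C4.

What is new in the products? C9-C6 rises to a double bond in propene, `[CH2:6]=[CH:9]C`. C1-C4 drops to a single bond in the alcohol `C[CH:4](C)[CH:1](C)O`, where C1 now bears the former H9 beside its hydroxyl and methyl groups, and C4 bears the former H6 beside its two methyl groups.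

Electronic energies in the gas phase, barriers from the separated molecules; both levels on geometries from B3LYP-D3(BJ)/def2-SVP. This step's barrier reads 58.6 kcal/mol at M06-2X/def2-TZVP and 58.5 kcal/mol at ωB97M-V/def2-TZVP, a move by -0.1 kcal/mol. Among the 71 steps of its class computed alike the median move is +0.4 kcal/mol; between -0.2 kcal/mol and +1.1 kcal/mol lie eight of ten: this step lies inside that span. Between M06-2X/def2-TZVP and ωB97M-V/def2-TZVP the class's median move is small, +0.4 kcal/mol: on a next step of this class computed alike it is the allowance that counts: 0.7 kcal/mol around the barrier at M06-2X/def2-TZVP with the median added, as in eight of ten or more of these steps. This step's own sum, 59.0 kcal/mol, misses its barrier at ωB97M-V/def2-TZVP by 0.5 kcal/mol: within the allowance; taken as it is, the barrier at M06-2X/def2-TZVP misses that at ωB97M-V/def2-TZVP by 0.1 kcal/mol; this step is one of the 71 steps counted.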